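`C[CH:9]=[C:5]=O.CC=[C:2]=[O:4]`

Two bonds have to be made here: C9-C2 forms and C5-O4 forms. Nothing has to be cut outright. The two starting molecules are the same compound, `CC=C=O`, but they play different parts. One of them, labelled `C[CH:9]=[C:5]=O`, brings its carbon-carbon double bond, C9-C5, which drops to a single bond. The other, labelled `CC=[C:2]=[O:4]`, brings its carbonyl group, C2-O4, which drops to a single bond as well. C9 carries a methyl group and one hydrogen, C5 keeps its own oxygen as a carbonyl group, and C2 keeps its double bond to the neighbouring carbon outside the ring. The product `C/C=[C:2]1/[O:4][C:5](=O)[C@@H:9]1C` is a four-membered lactone, with ring atoms C2, C9, C5 and O4.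

All structures, the saddle point and the minima on both sides of it, were optimised at B3LYP-D3(BJ)/def2-SVP in the gas phase. Every other level is an energy taken on those same structures.

How high is the climb to this ring closure, and what comes back on the product side? A word on conventions: unless something else is named, an energy here is an electronic energy at B3LYP-D3(BJ)/def2-SVP in the gas phase, and a barrier is counted from the separated molecules. At the saddle point the calculation finds a barrier of 19.2 kcal/mol in electronic energy above the separated molecules at B3LYP-D3(BJ)/def2-SVP in the gas phase. For the lactone against the two starting molecules it returns a reaction energy in electronic energy between the separate, relaxed molecules of the two sides at B3LYP-D3(BJ)/def2-SVP in the gas phase that comes to -31.7 kcal/mol.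

How does the number differ when the basis set alone is exchanged? Computed that way, the step has a barrier of 21.6 kcal/mol in electronic energy above the separated molecules at B3LYP-D3(BJ)/def2-TZVP//B3LYP-D3(BJ)/def2-SVP in the gas phase. Set against the starting value, going from B3LYP-D3(BJ)/def2-SVP to B3LYP-D3(BJ)/def2-TZVP//B3LYP-D3(BJ)/def2-SVP, in electronic energy in the gas phase, raises the barrier, counted from the separated molecules, by 2.4 kcal/mol. The product side then shows a reaction energy in electronic energy between the separate, relaxed molecules of the two sides at B3LYP-D3(BJ)/def2-TZVP//B3LYP-D3(BJ)/def2-SVP in the gas phase that comes to -25.6 kcal/mol.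

What does the next level give? The saddle point now stands at a barrier of 17.3 kcal/mol in electronic energy above the separated molecules at PBE0-D3(BJ)/def2-TZVP//B3LYP-D3(BJ)/def2-SVP in the gas phase. In this case going from B3LYP-D3(BJ)/def2-SVP to PBE0-D3(BJ)/def2-TZVP//B3LYP-D3(BJ)/def2-SVP, in electronic energy in the gas phase, lowers the barrier, counted from the separated molecules, by 1.9 kcal/mol. Alongside it comes a reaction energy in electronic energy between the separate, relaxed molecules of the two sides at PBE0-D3(BJ)/def2-TZVP//B3LYP-D3(BJ)/def2-SVP in the gas phase that comes to -34.8 kcal/mol.

One level remains. What does it say about the same two quantities? For the lactone it yields a reaction energy in electronic energy between the separate, relaxed molecules of the two sides at ωB97X-D/def2-SVP//B3LYP-D3(BJ)/def2-SVP in the gas phase that comes to -36.9 kcal/mol. For the ring closure itself the result is a barrier of 21.1 kcal/mol in electronic energy above the separated molecules at ωB97X-D/def2-SVP//B3LYP-D3(BJ)/def2-SVP in the gas phase. As for the difference, going from B3LYP-D3(BJ)/def2-SVP to ωB97X-D/def2-SVP//B3LYP-D3(BJ)/def2-SVP, in electronic energy in the gas phase, raises the barrier, counted from the separated molecules, by 1.8 kcal/mol.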